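As drawn in `C[C:2]([O:6][CH2:1][C:5](c1cccc(Cl)c1)=[CH2:4])=[S:3]>>C[C:2](=[O:6])[S:3][CH2:4][C:5](c1cccc(Cl)c1)=[CH2:1]`, a methyl group sits on C2, and a chlorophenyl ring, its chlorine meta to the point of attachment, sits on C5. The step drawn here, read from left to right, is a [3,3] rearrangement of an O-allylic thiono compound to the S-allylic thiolo compound, drawn as one step. On the left, the reactant `[CH2:4]=[C:5]([CH2:1][O:6][C:2](C)=[S:3])c1cccc(Cl)c1` is built around C2, which carries sulfur S3 by a double bond and oxygen O6 by a single bond. O6 is joined to the methylene carbon C1, and C1 is joined to C5, whose double bond is to the terminal methylene carbon C4. On the right, the product `[CH2:1]=[C:5]([CH2:4][S:3][C:2](C)=[O:6])c1cccc(Cl)c1` has C2 double-bonded to O6 and single-bonded to S3. There S3 is joined to the methylene carbon C4, and C4 is joined to C5, whose double bond is to the terminal methylene carbon C1. Both C1 and C4 carry two hydrogens and no further group. S3-C4 forms, a new bond from sulfur to carbon, and O6-C1 breaks. C2-O6 rises to a double bond. S3-C2 drops to a single bond. C1-C5 rises to a double bond. C5-C4 drops to a single bond. All energies are electronic energies in the gas phase; by reaction energy is meant the difference between the reactant and the product, each at its lowest located minimum; the geometries come from B3LYP-D3(BJ)/def2-SVP and stay the same at both levels. From M06-2X/def2-TZVP to ωB97M-V/def2-TZVP this step's reaction energy goes from -12.5 kcal/mol to -14.0 kcal/mol; that is a shift of -1.5 kcal/mol. For this class (344 counted steps), shifts run from -1.8 kcal/mol to -1.1 kcal/mol in eight cases of ten, with a median of -1.4 kcal/mol; among those counted, this step lies inside that span. Given a further step of the class, the class's rule gives its reaction energy at ωB97M-V/def2-TZVP as the one at M06-2X/def2-TZVP less 1.4 kcal/mol; the margin is 0.4 kcal/mol (how far the span above reaches from its median); such a margin covers the move from one level to the other and says nothing of the error left at the second. Applied to this step, the rule turns -12.5 kcal/mol into -13.9 kcal/mol (less 1.4 kcal/mol); the calculation at ωB97M-V/def2-TZVP has -14.0 kcal/mol; 0.1 kcal/mol apart, inside the margin.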